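Your task is to name the bonds that have to be made and broken, atom label by atom label, and the drawn reaction is where you start: `C[C:4](=[O:5])[CH:8]=[C:1]=[O:7].C[Si](C)(C)[C:3]#[CH:9]>>C[Si](C)(C)[c:3]1[c:1](=[O:7])[cH:8][c:4](C)[o:5][cH:9]1`. As drawn, from left to right, this step is a [4+2] cycloaddition of an alpha-oxoketene with an alkyne to a 4H-pyran-4-one.

What are the two molecules? In the alpha-oxoketene `C[C:4](=[O:5])[CH:8]=[C:1]=[O:7]`, C4 carries a methyl group and a double bond to O5, and a single bond joins it to C8. C8 carries one hydrogen and a double bond to C1, and C1 ends the chain with its double bond to O7. The alkyne `[CH:9]#[C:3][Si](C)(C)C` has a triple bond between C3 and C9: C3 carries the trimethylsilyl group, and C9 carries one hydrogen.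

Which bonds have to be made? Two of them. O5-C9 joins the oxygen of the ketone group to the alkyne carbon with the hydrogen, and C1-C3 joins the ketene carbon to the alkyne carbon with the silyl group.

And what has to be broken? As drawn, no bond breaks outright: bonds change their order instead. O5-C4 drops to a single bond, C8-C1 drops to a single bond, and C4-C8 rises to a double bond. C9-C3, a triple bond in the alkyne, is a double bond in the product.

What do you have at the end? The product `C[c:4]1[cH:8][c:1](=[O:7])[c:3]([Si](C)(C)C)[cH:9][o:5]1` has a new ring of six atoms, running C3, C1, C8, C4, O5, C9. C1 bears O7 as a ring ketone group, C3 keeps the trimethylsilyl group, C4 keeps the methyl group, and C8 and C9 keep one hydrogen each.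

In this class two molecules meet at the saddle point; level, geometries and harmonic frequencies: B3LYP-D3(BJ)/def2-SVP, gas phase; both barriers count from the separated molecules. Vibrations keep half a quantum each even at absolute zero: the zero-point energy; its change on the way to the saddle point goes into the barrier. 11.6 kcal/mol in electronic energy, 12.8 kcal/mol with zero-point energy: a correction of +1.2 kcal/mol. 239 reactions counted for the class: a median correction of +1.0 kcal/mol, four in five between +0.7 kcal/mol and +1.3 kcal/mol. What to try on a further reaction of the class: add 1.0 kcal/mol, allow a margin of 0.3 kcal/mol; at least four cases in five stayed inside that. This reaction's own sum, 12.6 kcal/mol, misses the computed 12.8 kcal/mol by 0.2 kcal/mol: inside the margin.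

How often such an estimate holds was counted on some computed cases of the class; for further cases it may hold less often.

B3LYP-D3(BJ)/def2-SVP puts this step's electronic barrier too low: on the same geometries ωB97M-V/def2-TZVP gives 20.0 kcal/mol.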